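What barrier does this step have, and how much does that number differ from one level of theory to another?

Begin with the ring of atoms in which the bonds change: at the saddle point of `N#Cc1cccc([C:5]#[N+:6][O-:2])c1.CCO[C:9]#[CH:4]>>CCO[c:9]1[c:5](-c2cccc(C#N)c2)[n:6][o:2][cH:4]1` the reacting atoms form a ring of five atoms. C5, N6 and O2 come from `N#Cc1cccc([C:5]#[N+:6][O-:2])c1`, and C9 and C4 come from `[CH:4]#[C:9]OCC`. C5 carries the benzene ring with the cyano group, N6 bears the positive charge and O2 the negative one. C9 carries the ethoxy group, and C4 carries the hydrogen. Two new bonds close the ring of the product: C5-C9 forms, and O2-C4 forms.

The step drawn here, read from left to right, is a 1,3-dipolar cycloaddition of a nitrile oxide to an alkyne.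

Now the open questions. How high does the saddle point stand above the separated molecules, how much energy separates the two sides, and how far do these two numbers differ from level to level?

The saddle point and the minima on both sides were optimised at B3LYP-D3(BJ)/def2-SVP, and every other level here is a single point on those geometries. The level is B3LYP-D3(BJ)/def2-SVP in the gas phase, the energies are given in electronic energy and a barrier is counted from the separated molecules, unless something else is named. The calculation finds a 10.3 kcal/mol barrier above the separated molecules, in electronic energy at B3LYP-D3(BJ)/def2-SVP in the gas phase. For the whole step it has a reaction energy of -86.5 kcal/mol between the separate, relaxed molecules of the two sides, in electronic energy at B3LYP-D3(BJ)/def2-SVP in the gas phase.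

Each further level brings the same three questions: what barrier, what reaction energy, and what shift against the geometry's own level?

Take the dispersion term away and keep the basis set, and the level is B3LYP/def2-SVP. This single point gives a 16.5 kcal/mol barrier above the separated molecules, in electronic energy at B3LYP/def2-SVP//B3LYP-D3(BJ)/def2-SVP in the gas phase. Beside that barrier stands a reaction energy of -80.3 kcal/mol between the separate, relaxed molecules of the two sides, in electronic energy at B3LYP/def2-SVP//B3LYP-D3(BJ)/def2-SVP in the gas phase. At B3LYP-D3(BJ)/def2-SVP, in electronic energy, the D3(BJ) dispersion term lowers the barrier, counted from the separated molecules, by 6.2 kcal/mol.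

Now change the basis set, still with the dispersion term left out: the next single point is B3LYP/6-31G(d). It comes with a 14.6 kcal/mol barrier above the separated molecules, in electronic energy at B3LYP/6-31G(d)//B3LYP-D3(BJ)/def2-SVP in the gas phase. The two sides of the reaction are separated by a reaction energy of -84.1 kcal/mol between the separate, relaxed molecules of the two sides, in electronic energy at B3LYP/6-31G(d)//B3LYP-D3(BJ)/def2-SVP in the gas phase. With B3LYP-D3(BJ)/def2-SVP as the reference, B3LYP/6-31G(d)//B3LYP-D3(BJ)/def2-SVP gives a barrier, counted from the separated molecules, that is 4.3 kcal/mol higher, in electronic energy in the gas phase.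

Two single points remain, both with the dispersion term and both with a density functional different from the one used so far. The level PBE0-D3(BJ)/def2-SVP keeps the basis set of the geometry's own level. Here the saddle point has a 10.8 kcal/mol barrier above the separated molecules, in electronic energy at PBE0-D3(BJ)/def2-SVP//B3LYP-D3(BJ)/def2-SVP in the gas phase. The whole step carries a reaction energy of -93.9 kcal/mol between the separate, relaxed molecules of the two sides, in electronic energy at PBE0-D3(BJ)/def2-SVP//B3LYP-D3(BJ)/def2-SVP in the gas phase. With B3LYP-D3(BJ)/def2-SVP as the reference, PBE0-D3(BJ)/def2-SVP//B3LYP-D3(BJ)/def2-SVP moves the barrier, counted from the separated molecules, by no more than 0.5 kcal/mol, in electronic energy in the gas phase: the two values count as about the same.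

The last single point has another basis set. The saddle point there has a 13.4 kcal/mol barrier above the separated molecules, in electronic energy at PBE0-D3(BJ)/def2-TZVP//B3LYP-D3(BJ)/def2-SVP in the gas phase. For the two sides, this single point gives a reaction energy of -89.3 kcal/mol between the separate, relaxed molecules of the two sides, in electronic energy at PBE0-D3(BJ)/def2-TZVP//B3LYP-D3(BJ)/def2-SVP in the gas phase. With B3LYP-D3(BJ)/def2-SVP as the reference, PBE0-D3(BJ)/def2-TZVP//B3LYP-D3(BJ)/def2-SVP gives a barrier, counted from the separated molecules, that is 3.1 kcal/mol higher, in electronic energy in the gas phase.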